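In the reaction as drawn, `C[C:4](=[CH2:1])[C-:9](c1cccc(C#N)c1)[N+:8](C)=[CH2:2]>>C[C:4]1=[C:9](c2cccc(C#N)c2)[N:8](C)[CH2:2][CH2:1]1`, C4 carries a methyl group, C9 carries a phenyl ring with a cyano group meta to the point of attachment, N8 carries a methyl group, and C1 and C2 are methylene ends with no substituent. As drawn, from left to right, this step is a 1,5-electrocyclisation of a C-vinyl azomethine ylide. The reactant is an open chain in which C1 is doubly bonded to C4, C4 singly to C9, C9 singly to N8, and N8 doubly to C2. It bears two formal charges, a negative one on C9 and a positive one on N8, and is neutral overall. The product is a neutral molecule with no formal charge on any atom. It contains a five-membered ring of four carbons and one nitrogen, and that ring holds one double bond. The new bond on the product side is C2-C1, which joins the two methylene ends of the chain, and no bond breaks. C9-C4 rises to a double bond, and this is the double bond of the ring, with the methyl group at one of its ends and the cyanophenyl group at the other. N8-C2 drops to a single bond. C4-C1 drops to a single bond. In the product, C1 and C2 are neighbouring ring methylene groups, with C2 attached to N8 and C1 attached to C4. All energies are electronic energies in the gas phase; the geometries come from B3LYP-D3(BJ)/def2-SVP and stay the same at both levels; reaction energies are differences between the reactant and the product, each at its lowest located minimum. For this step the calculation gives a reaction energy of -43.0 kcal/mol at B3LYP-D3(BJ)/def2-SVP and of -50.2 kcal/mol at ωB97M-V/def2-TZVP; the shift is -7.2 kcal/mol. Over 169 counted steps of this class, the median shift is -6.9 kcal/mol and eight of ten fall between -8.1 kcal/mol and -4.1 kcal/mol; among those counted, this step lies inside that span. For a further step in this class, take 6.9 kcal/mol off the value at B3LYP-D3(BJ)/def2-SVP, and the result estimates that step's reaction energy at ωB97M-V/def2-TZVP, allowing 2.8 kcal/mol, that span's farthest reach from its median; such a margin covers the move from one level to the other and says nothing of the error left at the second. Applied to this step, the rule turns -43.0 kcal/mol into -49.9 kcal/mol (less 6.9 kcal/mol), against -50.2 kcal/mol at ωB97M-V/def2-TZVP, 0.3 kcal/mol away, inside the margin; if the 6.9 kcal/mol is left out, the gap comes to 7.2 kcal/mol.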